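`C1N[C@H]1[CH2:1][OH:3]`

Look at the ring of four reacting atoms at the saddle point, C1, O3, H3 and H1, and at the reaction that holds it: `C1N[C@H]1[CH2:1][OH:3]>>[H][H].C1N[C@H]1[CH:1]=[O:3]`. A hydrogen-hydrogen bond forms, a carbon-hydrogen bond breaks, a hydrogen-oxygen bond breaks and a carbon-oxygen single bond becomes a double bond: this pattern the step shares with the other members of its class, steps that start from one molecule, all from two public data sets, all recomputed at one level. In the steps of one class the same bonds change and the same ones share an atom; the members have at most 9 non-hydrogen atoms.

What is the molecule you start from? It is an aziridine: a three-membered ring of two carbons and one nitrogen, and the nitrogen carries a hydrogen. One ring carbon is a methylene; the other is the stereocentre, with its own hydrogen, and it bears a hydroxymethyl group. C1 is the carbon of that group. What does C1 hold? Beside the ring carbon it holds O3 and two hydrogens, H1 and one that carries no label. O3 is a hydroxyl oxygen, bonded to C1 and to H3. Which bonds change at the named hydrogens? C1-H1 breaks, and O3-H3 breaks. H3 and H1 stand on bonded neighbours, one on oxygen and one on carbon, and H3-H1 is the new bond between them. What is new in the products? One is a molecule of dihydrogen, made of H3 and H1. In the other, O3-C1 rises to a double bond, and C1 now bears O3, the ring carbon and one hydrogen: a formyl group stands where the hydroxymethyl group stood.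

The two barriers told here count from the minimum at the reactant end of the path; in this class one molecule passes through the saddle point; all at B3LYP-D3(BJ)/def2-SVP, geometries and harmonic frequencies too, as an ideal gas at 298.15 K and 1 atm. To the electronic barrier are added the changes in zero-point energy and thermal enthalpy and the entropy term, which is minus the temperature times the change in entropy. For this step the calculation gives 88.3 kcal/mol in electronic energy and 82.6 kcal/mol in free energy: its correction is -5.7 kcal/mol. Four in five of 102 counted steps of the class show a correction from -6.9 kcal/mol to -5.4 kcal/mol, median -5.9 kcal/mol; this step's correction lies inside that range. The rule to carry over: electronic barrier less 5.9 kcal/mol gives the barrier in free energy, within 1.0 kcal/mol for at least four in five counted steps. Here: 88.3 kcal/mol less 5.9 kcal/mol leaves 82.4 kcal/mol, against 82.6 kcal/mol computed: 0.2 kcal/mol apart, inside the margin.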